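`COB(OC)[C@H:8]1[O:4][O:2][O:6][CH2:7]1`

Two bonds of the ring have to go: C8-C7 breaks and O2-O6 breaks. The ring in `COB(OC)[C@H:8]1[O:4][O:2][O:6][CH2:7]1` has five members, three oxygen atoms in a row and two carbon atoms, and C8 carries the boron group with its two methoxy groups. When both bonds are cut, the ring falls into two fragments. One is `[O:6]=[CH2:7]`, in which O6-C7 rises to a double bond. The other is `COB(OC)/[CH:8]=[O+:4]\[O-:2]`, in which C8-O4 rises to a double bond, O4 is drawn with a positive formal charge and O2 with a negative one.

How high is the saddle point of this step, and what does the height depend on besides the saddle point itself? A convention comes before any answer: energies are given in electronic energy at ωB97M-V/def2-TZVP//B3LYP-D3(BJ)/def2-SVP in the gas phase, unless something else is named, and a barrier is counted from the reactant at its lowest located minimum.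

Under that convention the computed climb is a barrier of 26.8 kcal/mol in electronic energy above the reactant at its lowest located minimum at ωB97M-V/def2-TZVP//B3LYP-D3(BJ)/def2-SVP in the gas phase.

What does zero-point energy do to it? In the frequency calculation, going from electronic energy to electronic energy with zero-point energy at B3LYP-D3(BJ)/def2-SVP in the gas phase lowers the barrier, counted from the reactant at its lowest located minimum, by 1.6 kcal/mol. The result is a barrier of 25.2 kcal/mol in electronic energy with zero-point energy above the reactant at its lowest located minimum at ωB97M-V/def2-TZVP//B3LYP-D3(BJ)/def2-SVP in the gas phase.

What comes with the thermal terms? Here going from electronic energy to enthalpy at B3LYP-D3(BJ)/def2-SVP in the gas phase lowers the barrier, counted from the reactant at its lowest located minimum, by 1.7 kcal/mol, and the step then has a barrier of 25.2 kcal/mol in enthalpy above the reactant at its lowest located minimum at ωB97M-V/def2-TZVP//B3LYP-D3(BJ)/def2-SVP in the gas phase.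

And the free energy? For the harmonic treatment, going from electronic energy to free energy (harmonic, 1 atm) at B3LYP-D3(BJ)/def2-SVP in the gas phase moves the barrier, counted from the reactant at its lowest located minimum, by 0.8 kcal/mol, which counts as about the same. This yields a barrier of 26.0 kcal/mol in free energy (harmonic, 1 atm) above the reactant at its lowest located minimum at ωB97M-V/def2-TZVP//B3LYP-D3(BJ)/def2-SVP in the gas phase.

Does the handling of the low modes matter? With the other treatment, going from electronic energy to free energy (low modes after Grimme, 1 atm) at B3LYP-D3(BJ)/def2-SVP in the gas phase lowers the barrier, counted from the reactant at its lowest located minimum, by 1.4 kcal/mol, and the value becomes a barrier of 25.4 kcal/mol in free energy (low modes after Grimme, 1 atm) above the reactant at its lowest located minimum at ωB97M-V/def2-TZVP//B3LYP-D3(BJ)/def2-SVP in the gas phase.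

From where is the count started? The reactant is a single molecule, yet the path from the saddle point ends at a minimum that is a starting point of its own. Counted from that point, the calculation finds a barrier of 25.8 kcal/mol in electronic energy above the minimum at the reactant end of the path at ωB97M-V/def2-TZVP//B3LYP-D3(BJ)/def2-SVP in the gas phase.

What is left is the standard state. For a dissolved species the standard state of a free energy is a fixed reference concentration, in place of the fixed reference pressure used for a gas. With that reference the harmonic value is a barrier of 26.0 kcal/mol in free energy (harmonic, 1 M) above the reactant at its lowest located minimum at ωB97M-V/def2-TZVP//B3LYP-D3(BJ)/def2-SVP in the gas phase. ωB97M-V/def2-TZVP puts the barriers of this class too high, and here B3LYP-D3(BJ)/def2-SVP happens to be the better guide: in the gas phase it gives this step an electronic barrier of 15.2 kcal/mol above the minimum at the reactant end of the path.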